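`CC(=O)N[c:5]1o[cH:7][cH:8][cH:2]1.N#C[C:6](C#N)=[CH2:4]>>CC(=O)N[C@@:5]12O[C@@H:7]([CH:8]=[CH:2]1)[C:6](C#N)(C#N)[CH2:4]2`

`CC[c:5]1o[cH:7][cH:8][cH:2]1.N#C[C:6](C#N)=[CH2:4]>>CC[C@@:5]12O[C@@H:7]([CH:8]=[CH:2]1)[C:6](C#N)(C#N)[CH2:4]2`

Each of the two reactions drawn here, read from left to right, is a Diels-Alder reaction.

The acetamido member and the ethyl member differ at one spot: the substituent on C5 of the furan. In the acetamido member, a nitrogen stands on C5, and that nitrogen holds one hydrogen and an acetyl group. In the ethyl member, a two-carbon chain stands on C5 through its methylene carbon. The rest of the two drawings is the same.

The furan is a five-membered ring that runs from its oxygen through C5, C2 and C8 to C7, and C7 bears a hydrogen. The partner in both reactions is an alkene with two cyano groups on C6 and a bare methylene end, C4.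

Two bonds form: C5-C4 and C7-C6. C4-C6 drops to a single bond. C5-C2 and C8-C7 each drop to a single bond, and C2-C8 rises to a double bond.

The changed group is attached directly to a reacting atom, C5, which is one end of a new bond. Neither the acetamido nitrogen nor the ethyl chain has a bond that changes as drawn.

Each product holds a new six-membered carbon ring made of C5, C2, C8, C7, C6 and C4, with the furan oxygen left as a bridge between C5 and C7. In each product, C5 is bonded to that oxygen, C2, C4 and the changed group, and C6 keeps both cyano groups.

The numbers compared are electronic energies at B3LYP-D3(BJ)/def2-SVP; two barriers that lie 1.0 kcal/mol or less apart count as too close to call; the zero of both barriers is the separated molecules; the energies in both media rest on the geometries optimised in the gas phase.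

In the gas phase the barrier is 8.3 kcal/mol for the acetamido member and 6.6 kcal/mol for the ethyl member, a gap of 1.7 kcal/mol with the ethyl member as the lower.

The barriers in a conductor-like polarizable continuum model of toluene are 6.6 kcal/mol for the acetamido member and 4.6 kcal/mol for the ethyl member; the gap is 2.0 kcal/mol, and the lower barrier is the ethyl member's.

The change from the gas phase to the conductor-like model of toluene moves the acetamido member's barrier by -1.7 kcal/mol and the ethyl member's by -2.0 kcal/mol; the gap between the two, counted as the ethyl member's barrier less the acetamido member's, changes from -1.7 kcal/mol to -2.0 kcal/mol, by 0.3 kcal/mol.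

Over 3,493 counted pairs, made of 3,736 reactions of this class, the same change of medium moves a barrier by 0.4 kcal/mol in the median and a pair's gap by 0.2 kcal/mol, sizes without sign; eight of ten gaps move by 0.5 kcal/mol or less; where the gap is called in the gas phase, in 2,041 pairs, the order holds in the conductor-like model of toluene in 1,891, turns in none and is too close to call in 150; the count holds this pair too.

With a further pair of the class in view, the gap in the gas phase carries over to the conductor-like model of toluene as it is, within 0.5 kcal/mol in eight cases of ten; the barriers themselves move at least twice as far: 0.4 kcal/mol in the median against 0.2 kcal/mol; these numbers are on the change of medium alone, not on how true the continuum model is.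

The gap of this pair moves by 0.3 kcal/mol, which lies within the 0.5 kcal/mol of eight in ten; the pair's order holds: the ethyl member has the lower barrier in the gas phase and in the conductor-like model of toluene.

How often such an estimate holds was counted on some computed cases of the class; for further cases it may hold less often.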